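What does this step do to its atoms, and what barrier does the calculation give for it?

Look at what sits on the reacting atoms in `C=CC[N+:3](=[CH2:6])[O-:4].FC(F)(F)C(F)(F)[CH:8]=[CH2:7]>>C=CC[N:3]1[CH2:6][C@H:8](C(F)(F)C(F)(F)F)[CH2:7][O:4]1`. As drawn, from left to right, this step is a 1,3-dipolar cycloaddition of a nitrone to an alkene.

The nitrone `C=CC[N+:3](=[CH2:6])[O-:4]` has its nitrogen, N3, in the middle of the reacting unit. N3 carries a formal positive charge, a double bond to the methylene carbon C6, a single bond to O4, and an allyl group. O4 carries a formal negative charge, and C6 bears two hydrogens. In the alkene `[CH2:7]=[CH:8]C(F)(F)C(F)(F)F`, C8 bears one hydrogen and the pentafluoroethyl group, which is joined to C8 through its carbon with two fluorines. C7, at the other end of the double bond, is a methylene end with two hydrogens.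

Two bonds form: C6-C8 joins the nitrone carbon to the alkene carbon with the pentafluoroethyl group, and O4-C7 joins the oxygen to the methylene end of the alkene. C6-N3 drops to a single bond, and C8-C7 drops to a single bond. The transition state is exo, with pentafluoroethyl as the reference group, and the reacting atoms there form a ring of five atoms. The product `C=CC[N:3]1[CH2:6][C@H:8](C(F)(F)C(F)(F)F)[CH2:7][O:4]1` is a five-membered ring of N3, C6, C8, C7 and O4. It has no formal charges on N3 and O4, and C8 is drawn as a stereocentre.

The structures are the gas-phase ones throughout, and a solvent model is laid on them in single-point calculations; every barrier here is an electronic energy at B3LYP-D3(BJ)/def2-SVP; every barrier is taken from the separated molecules. In a conductor-like polarizable continuum model of acetonitrile this step's barrier is 4.8 kcal/mol; in the SMD (solvation model based on density) continuum model of acetonitrile it is 3.6 kcal/mol, a shift of -1.2 kcal/mol with the change of model. In the class as counted, 513 steps, the same change of model shifts the barrier by -0.6 kcal/mol in the median, and by -1.0 kcal/mol to -0.1 kcal/mol in eight of ten; this step belongs to those counted and lies below that span. Turning to a further step of this class, take 0.6 kcal/mol off its barrier in the conductor-like model of acetonitrile to estimate the one in the SMD model of acetonitrile; that estimate has a margin of 0.5 kcal/mol, the farthest that the span runs from its median; the margin tells how well the one model's barrier can stand in for the other's, nothing on either model's accuracy; more than half of the median shift is margin here (0.5 kcal/mol of 0.6 kcal/mol): the direction carries to a further step, the size much less so. This step's barrier by the rule is 4.8 kcal/mol less 0.6 kcal/mol, which is 4.2 kcal/mol; computed in the SMD model of acetonitrile, the barrier is 3.6 kcal/mol; the gap, 0.6 kcal/mol, lies outside the margin; with nothing taken off the gap would be 1.2 kcal/mol.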